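`S(c1n(ccn1)C)c1c(F)cc(c(N(C(c2cc(ccc2)N)=O)C[CH:4]=[CH2:6])[c:3]1)N`

The bonds to settle are C4-C3 and C6-C4 in `S(c1n(ccn1)C)c1c(F)cc(c(N(C(c2cc(ccc2)N)=O)C[CH:4]=[CH2:6])[c:3]1)N>>c1(F)c([c:3]2c(c(N)c1)N(C[C@@H:4]2[CH2:6])C(c1cc(N)ccc1)=O)Sc1nccn1C`.

C4-C3 is the new bond, and C6-C4 falls to a single bond. Nothing on the drawing breaks outright. In kind, the step is a five-membered ring closure by an aryl radical onto an allyl group.

What sits on the reacting atoms? C3 is a ring carbon with an open valence and no hydrogen. One of its ring neighbours carries the sulfur that links to the imidazole ring with its methyl group. The other carries the amide nitrogen. That nitrogen holds the allyl group through a methylene carbon, and this methylene carbon is bonded to C4. C6 is the terminal methylene of the double bond. In the reactant the open valence stands on C3. In the product it stands on C6, and C4 is a ring member carrying that methylene.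

How far apart are C3 and C4 in the transition structure, and how long is C6-C4 there? The computed structure has C4-C3 at 2.30 Å in the transition structure and C6-C4 at 1.35 Å at the saddle. For comparison, the structures on either side have C6-C4 of length 1.32 Å at the reactant end of the path and C6-C4 at 1.48 Å in the path's last minimum. The new bond itself shows C4-C3 of length 1.52 Å at the end of the path.

How high is the climb to this transition state? For the energies, gas-phase electronic energy is meant, counted from the minimum at the start of the path. The origin of both geometries and energies is OrbMol v2, which is a neural network potential. The computation shows a barrier of 3.1 kcal/mol. A single starting conformer underlies the barrier.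

And where does the step finish? It comes out with a -32.6 kcal/mol reaction energy from start to end of the path. The potential approximates ωB97M-V in def2-TZVPD.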